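`C[Si](C)(C)C[C:3]#[CH:4].C[S:7][OH:9]`

The alkyne here is terminal: C4 carries one hydrogen, and C3 carries a methylene group with a trimethylsilyl group on it. The other molecule is small. S7 bears a methyl group and O9, and O9 bears H9, the hydrogen that has to move.

Written out, the step is `C[Si](C)(C)C[C:3]#[CH:4].C[S:7][OH:9]>>C[Si](C)(C)C[C:3](=[CH2:4])[S@@:7](C)=[O:9]`. As drawn, from left to right, this step is a syn addition of a sulfenic acid to an alkyne over five centres, giving the vinyl sulfoxide.

Reading across the arrow, H9 ends up on the end carbon and the sulfur on the inner one. So C4-H9 forms, C3-S7 forms and O9-H9 breaks: two new bonds and one lost. The carbon-carbon triple bond is drawn as a double bond in the product, and the end carbon now carries two hydrogens. The sulfur keeps its methyl group, and its bond to oxygen is drawn single on the left and double on the right.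

Anyone who quotes a barrier for this step quotes it at some level, so two questions come up. What does a change of level do to the climb to the saddle point? And what number does each level give? The saddle point and the minima on both sides were optimised at B3LYP-D3(BJ)/def2-SVP. Three other levels then supply single points on those geometries.

For everything below, unless the sentence names something else, read every energy as electronic energy at B3LYP-D3(BJ)/def2-SVP in the gas phase and every barrier as measured from the separated molecules.

Take the single points in turn. In the calculation, going from B3LYP-D3(BJ)/def2-SVP to B3LYP/6-31G(d)//B3LYP-D3(BJ)/def2-SVP, in electronic energy in the gas phase, raises the barrier, counted from the separated molecules, by 7.9 kcal/mol. For the second of the three, going from B3LYP-D3(BJ)/def2-SVP to M06-2X/6-311+G(d,p)//B3LYP-D3(BJ)/def2-SVP, in electronic energy in the gas phase, raises the barrier, counted from the separated molecules, by 9.3 kcal/mol. For the third, going from B3LYP-D3(BJ)/def2-SVP to ωB97X-D/def2-TZVP//B3LYP-D3(BJ)/def2-SVP, in electronic energy in the gas phase, raises the barrier, counted from the separated molecules, by 6.8 kcal/mol.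

Now the barriers themselves, beginning with the level that found the structures. The starting figure is a barrier that comes to 7.1 kcal/mol above the separated molecules, in electronic energy at B3LYP-D3(BJ)/def2-SVP in the gas phase. The first single point returns a barrier that comes to 15.0 kcal/mol above the separated molecules, in electronic energy at B3LYP/6-31G(d)//B3LYP-D3(BJ)/def2-SVP in the gas phase. The second returns a barrier that comes to 16.4 kcal/mol above the separated molecules, in electronic energy at M06-2X/6-311+G(d,p)//B3LYP-D3(BJ)/def2-SVP in the gas phase. The third returns a barrier that comes to 13.9 kcal/mol above the separated molecules, in electronic energy at ωB97X-D/def2-TZVP//B3LYP-D3(BJ)/def2-SVP in the gas phase.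

What about the whole step, from the two starting molecules to the product, in the same order of levels? The calculation opens with a reaction energy that comes to -27.4 kcal/mol between the separate, relaxed molecules of the two sides, in electronic energy at B3LYP-D3(BJ)/def2-SVP in the gas phase. The first single point gives a reaction energy that comes to -22.7 kcal/mol between the separate, relaxed molecules of the two sides, in electronic energy at B3LYP/6-31G(d)//B3LYP-D3(BJ)/def2-SVP in the gas phase. Next comes a reaction energy that comes to -19.8 kcal/mol between the separate, relaxed molecules of the two sides, in electronic energy at M06-2X/6-311+G(d,p)//B3LYP-D3(BJ)/def2-SVP in the gas phase. The list closes with a reaction energy that comes to -30.9 kcal/mol between the separate, relaxed molecules of the two sides, in electronic energy at ωB97X-D/def2-TZVP//B3LYP-D3(BJ)/def2-SVP in the gas phase.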